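`C=C(c1cccc(C#N)c1)/[CH:2]=[CH:9]\[CH:6]=[CH:4]/[CH3:10]`
`N#Cc1cccc([C:8](=[CH2:5])/[CH:2]=[CH:9]\[CH:6]=[CH:4]/[CH3:10])c1`

When H10 leaves the methyl group of this chain, where does it land: on C2 or on C5?

The starting material is `N#Cc1cccc([C:8](=[CH2:5])/[CH:2]=[CH:9]\[CH:6]=[CH:4]/[CH3:10])c1`. Read from the methyl end, C10 is the methyl carbon, joined to C4. C4 carries a double bond to C6, C6 is joined to C9, C9 carries a double bond to C2, and C2 is joined to C8. C8 holds a methylene carbon, C5, by a third double bond, and it also holds a benzene ring with a cyano group on it. Three double bonds stand in a row along the chain, with the methyl group at one end of the row.

Both paths leave from this one molecule, and in both H10-C10 breaks. In both, C10-C4 rises to a double bond, C6-C9 rises to a double bond, and C4-C6 and C9-C2 each drop to a single bond.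

The paths part at the atom that takes the hydrogen. In the one-five hydrogen shift to Z-alkene, H10-C2 forms. C2 ends up with two hydrogens, between C8 and C9, the methylene group on C8 stays as it was, and the product is `C=C(c1cccc(C#N)c1)[CH2:2]/[CH:9]=[CH:6]\[CH:4]=[CH2:10]`. In the one-seven hydrogen shift to EZ-alkenes, H10-C5 forms at the other end of the chain. On this path C2-C8 also rises to a double bond and C8-C5 drops to a single bond. C5 ends up as a methyl group on C8, three double bonds again stand in a row, and the product is `N#Cc1cccc(/[C:8]([CH3:5])=[CH:2]/[CH:9]=[CH:6]\[CH:4]=[CH2:10])c1`.

Three questions are open. How far has the hydrogen travelled at each transition state? How high is each barrier? How do the two products stand against the reactant?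

Bond orders are Wiberg bond orders in the IAO basis, at B3LYP-D3(BJ)/def2-SVP. Start with the one-five hydrogen shift. How far has the new bond to C2 come at the saddle point? H10-C2 stands at 47% of its change in bond order at the transition state of the one-five hydrogen shift to Z-alkene path. And the bond that H10 is leaving? H10-C10 and H10-C2 are about equally far along at the transition state of the one-five hydrogen shift to Z-alkene path.

Now the one-seven hydrogen shift, where the hydrogen has to reach C5. How far has that new bond come? H10-C5 stands at 48% of its change in bond order at the transition state of the one-seven hydrogen shift to EZ-alkenes path. And the bond to C10 on this path? H10-C10 and H10-C5 are about equally far along at the transition state of the one-seven hydrogen shift to EZ-alkenes path.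

Next come the heights of the two transition states. Energies are given in electronic energy at ωB97M-V/def2-TZVP//B3LYP-D3(BJ)/def2-SVP in the gas phase, unless something else is named, and a barrier is counted from the reactant at its lowest located minimum. Set side by side, what do the two barriers come to? Going from the one-seven hydrogen shift to EZ-alkenes path to the one-five hydrogen shift to Z-alkene path raises the barrier in electronic energy above the reactant at its lowest located minimum at ωB97M-V/def2-TZVP//B3LYP-D3(BJ)/def2-SVP in the gas phase by 14.4 kcal/mol, from 25.6 kcal/mol to 40.0 kcal/mol. The one-seven hydrogen shift to EZ-alkenes path is favoured over the one-five hydrogen shift to Z-alkene path, of the paths computed.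

How do the two saddle points compare in the way their bonds are changing? The two paths are about the same in the mean share of their change in bond order that the two forming and breaking bonds have made, the share of its change in bond order that H10-C10 has made and the synchronicity, all at the transition state. And where does each saddle point stand between reactant and product? The transition state is central in both paths. The difference in the drawings remains: on the one-seven path the changes reach through C8 to C5, and on the one-five path they stop at C2.

Now the products. In the one-five product, C2 with its two hydrogens interrupts the row of double bonds, and the one-seven product has three in a row. What are the two reaction energies? The reaction energy in electronic energy between the separate, relaxed molecules of the two sides at ωB97M-V/def2-TZVP//B3LYP-D3(BJ)/def2-SVP in the gas phase on the one-five hydrogen shift to Z-alkene path, 2.5 kcal/mol, is higher than that on the one-seven hydrogen shift to EZ-alkenes path, -2.1 kcal/mol.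

How far does the gap between the barriers hang on the method? The barrier in electronic energy above the reactant at its lowest located minimum at B3LYP-D3(BJ)/def2-SVP in the gas phase on the one-seven hydrogen shift to EZ-alkenes path, 19.0 kcal/mol, is lower than that on the one-five hydrogen shift to Z-alkene path, 38.0 kcal/mol.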